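In `[H]/[N:2]=[C:5](/C)[C:8](=[O:9])[NH:4]O>>C[C:5]([NH:2][NH:4]O)=[C:8]=[O:9]`, the bond to be made is N4-N2 and the bond to be broken is N4-C8. The class of this step gathers steps that start from one molecule, drawn from a public data set and recomputed alike, in each of which, as here, a nitrogen-nitrogen bond forms, a carbon-nitrogen bond breaks, a carbon-carbon single bond becomes a double bond and a carbon-nitrogen double bond becomes a single bond. For the class it counts which bonds change and which of them share an atom, nothing else in the molecule; no member has more than 9 non-hydrogen atoms.

What does the reactant look like around these atoms? It is an open chain that runs from N2 through C5 and C8 to N4 and ends in a hydroxy group on N4. N2 carries one hydrogen and is double-bonded to C5. C5 also carries a methyl group. C8 is a carbonyl carbon, double-bonded to O9 and single-bonded to C5 and N4. N4 carries one hydrogen beside its hydroxy group.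

Which other bonds change in the same step? C8-C5 rises to a double bond, and C5-N2 drops to a single bond.

What shape do the reacting atoms take at the saddle point? There N2, C5, C8 and N4 form a four-membered ring, and O9 lies outside it.

What is new in the product? It is a ketene: C8 now has two neighbours, C5 and O9, each joined by a double bond. The new N4-N2 link makes a chain of two nitrogens on C5, each with one hydrogen, and the hydroxy group ends that chain.

Electronic energies in the gas phase, barriers from the minimum at the reactant end of the path; both levels on geometries from B3LYP-D3(BJ)/def2-SVP.

This step's barrier is 82.2 kcal/mol at M06-2X/def2-TZVP and 80.9 kcal/mol at ωB97M-V/def2-TZVP: it moves by -1.3 kcal/mol. In its class, 67 steps computed alike, the same change comes to -1.4 kcal/mol in the median and to between -2.2 kcal/mol and -0.8 kcal/mol in eight of ten: this step lies inside that span. Take the barrier at M06-2X/def2-TZVP of a next step computed alike and add the median of its class; the barrier at ωB97M-V/def2-TZVP should lie within 0.8 kcal/mol of that: of the steps counted, eight of ten or more bear that out. If nothing is added, this step's barrier at M06-2X/def2-TZVP is 1.3 kcal/mol off the one at ωB97M-V/def2-TZVP; with the median added the sum reads 80.8 kcal/mol and misses by 0.1 kcal/mol: within the allowance. This step belongs to the 67 steps counted.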